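Which bonds have to be made and broken in `N[C:5](=[CH2:8])[CH2:2][CH2:4][NH2:7]>>N[C:5]([CH3:8])=[CH2:2].[NH:7]=[CH2:4]`, and what barrier does the step have?

Sorted by what happens to the bonds, this step stands with steps that start from one molecule, from two public data sets, recomputed alike, in which likewise a carbon-hydrogen bond forms, a carbon-carbon bond breaks, a hydrogen-nitrogen bond breaks, a carbon-carbon single bond becomes a double bond, a carbon-nitrogen single bond becomes a double bond and a carbon-carbon double bond becomes a single bond. The sorting looks at the changing bonds and at which of them share an atom, at nothing beyond in the molecule; the members hold up to 10 non-hydrogen atoms.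

The bond to be made is C8-H7, and the bonds to be broken are N7-H7 and C4-C2. The reactant `[CH2:8]=[C:5](N)[CH2:2][CH2:4][NH2:7]` is a single open chain of four carbons, C8, C5, C2 and C4, ending at the amino nitrogen N7. C8 is a terminal methylene carbon, double-bonded to C5. C5 carries a second amino group, which has no label. C2 and C4 are methylene carbons, and C4 is bonded to N7. N7 bears two hydrogens, one of which is H7. In the step, H7 passes from N7 to C8, and C4-C2 breaks, which splits the chain into two molecules. C4-N7 rises to a double bond, C5-C2 rises to a double bond, and C8-C5 drops to a single bond. At the saddle point the reacting atoms C8, C5, C2, C4, N7 and H7 form a ring of six atoms. New in the products are the methyl group at C8 of `C=C(C)N` and the separate imine `[CH2:4]=[NH:7]`, in which C4 bears two hydrogens and N7 bears one.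

Barriers from the minimum at the reactant end of the path, in electronic energy, in the gas phase, on geometries optimised at B3LYP-D3(BJ)/def2-SVP. Between M06-2X/def2-TZVP and ωB97M-V/def2-TZVP this step's barrier moves by +0.6 kcal/mol: from 47.0 kcal/mol to 47.6 kcal/mol. Over 62 steps of the class, computed alike, that change has a median of +1.4 kcal/mol; its middle eight tenths run from -0.2 kcal/mol to +2.1 kcal/mol: this step lies inside that span. Here the allowance outweighs the class's median move, +1.4 kcal/mol; the barrier at ωB97M-V/def2-TZVP of a next step computed alike is estimated by its barrier at M06-2X/def2-TZVP with the class's median added, give or take 1.6 kcal/mol: in the class itself that held for eight of ten or more of the steps. This step's own barriers, 47.0 kcal/mol at M06-2X/def2-TZVP and 47.6 kcal/mol at ωB97M-V/def2-TZVP, differ by 0.6 kcal/mol; the class's median added gives a sum of 48.4 kcal/mol, 0.8 kcal/mol away: within the allowance; for this one step adding the median widens the miss. This step is itself among the 62 steps counted.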